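As drawn, the two reacting carbons of `CCO[C:3]#[CH:1]` carry different groups: C3 bears an ethoxy group, joined through its oxygen, and C1 bears one hydrogen at the open end of the chain. The oxygen stands directly on C3, and the ethyl group stands on that oxygen, one atom removed from the reacting carbon. C1 has no group other than its hydrogen. The second molecule, `[NH:8]=[NH:7]`, is diimide. It consists of two nitrogens, N7 and N8, each carrying one hydrogen: H7 sits on N7 and H8 on N8. Neither nitrogen bears any other group.

The reaction moves both hydrogens of diimide onto the two carbons of ethoxyethyne. H8-N8 breaks and H8-C1 forms, which carries H8 to the end carbon. N7-H7 breaks and H7-C3 forms, which carries H7 to the carbon bearing the ethoxy group. In the same step, N8-N7 goes from a double bond as drawn to a triple bond, and C1-C3 goes from a triple bond as drawn to a double bond.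

The products are `CCO[CH:3]=[CH2:1]`, ethyl vinyl ether, and `[N:8]#[N:7]`, dinitrogen. In the ether, C1 is a methylene end that carries its original hydrogen and the former H8. C3 carries the former H7 and the ethoxy group, which stays on the same carbon, now at one end of a double bond. The ethyl group stands on the oxygen in the product just as it does in the reactant. Both nitrogens leave as dinitrogen, and both hydrogens stay on carbon.

As drawn, this reaction is a diimide reduction of an alkyne; a card of that class is counted over 43 such reactions that we have computed ourselves, each with a path that joins its two ends; all of them pair diimide in its cis form with ethyne or another terminal alkyne. At ωB97M-V/def2-TZVP//B3LYP-D3(BJ)/def2-SVP in the gas phase, all energies are electronic; a barrier counts from the separated molecules. The card's barriers have a median of 3.4 kcal/mol; eight of ten lie between 2.1 kcal/mol and 3.9 kcal/mol. The card's test on itself: each member is left out in turn and given the median of the others; the mean absolute error is 0.6 kcal/mol, and 95% of the estimates lie within two kcal/mol. The card's estimate for this reaction, made without it, comes to 3.4 kcal/mol. Computed for this reaction itself, the barrier is 3.1 kcal/mol. This barrier lies inside the span in which eight of ten of the card's barriers lie. The estimate missed by 0.3 kcal/mol, too high; that is about as large as the card's mean error of 0.6 kcal/mol. At the saddle point, H8-C1: between 1.67 Å and 1.75 Å in eight of ten of the card's reactions, 1.72 Å by the card's estimate, 1.73 Å in the calculation; H7-C3: between 1.72 Å and 1.78 Å in eight of ten of the card's reactions, 1.75 Å by the card's estimate, 1.75 Å in the calculation; H8-N8: between 1.11 Å and 1.13 Å in eight of ten of the card's reactions, 1.11 Å by the card's estimate, 1.11 Å in the calculation; N7-H7: between 1.10 Å and 1.11 Å in eight of ten of the card's reactions, 1.11 Å by the card's estimate, 1.11 Å in the calculation. The saddle point is early, judged by how far the bond changes have come.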